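The forecaster thought first of a closed exchange among four atoms, with nothing present to polarise either partner. So let us put the same drawing on the board and read it slowly. We have `C=[CH:8]C` and `C[C:5]([NH2:2])=O` going to `C=[C:8](C)[C:5](C)=O` and `[NH3:2]`, and partner A is `C=[CH:8]C`, which bears H8 and C8, and partner B is `C[C:5]([NH2:2])=O`, which bears N2 and C5. C8 is the inner alkene carbon, the one that carries the methyl group. C5 is the carbonyl carbon, with its own methyl group and the amino nitrogen N2 attached. Four bonds are involved. C5-C8 forms and N2-H8 forms. C8-H8 breaks and C5-N2 breaks. The reacting atoms H8, C8, C5 and N2 close a ring of four atoms at the transition state.

Now the reasoning from the structures alone. The forecaster reasoned that the hydrogen on an alkene carbon is bound very strongly. It thought that the bond from the carbonyl carbon to nitrogen has some double-bond character through the nitrogen lone pair, so that both breaking bonds would resist stretching. The forecaster judged the small ring an awkward place for a bridging hydrogen. It reasoned that the methyl group and the carbonyl oxygen could help only slightly against that cost. A very high barrier was therefore expected.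

On the look of the saddle point, the forecaster assumed that the bonds made and the bonds lost would roughly balance in energy. It argued that the conjugation won in the enone should offset what the amide gives up. From that balance a central transition state was expected. The forecaster pictured the new carbon-carbon contact still stretched beyond its final length, and it expected the bond to nitrogen to be clearly lengthened from its amide value.

Let us go through what the calculation has, starting with geometry. We take the new carbon-carbon bond as our opening item. The optimised saddle point has C5-C8 at 2.07 Å at the transition state, against C5-C8 at 1.50 Å at the product end of the path. On that distance, the blind forecast of 2.05 Å for C5-C8 at the transition state is 0.02 Å shorter than the calculated value and counts as a hit.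

Next we look at the amide bond. It starts with C5-N2 at 1.37 Å at the reactant end of the path, and the saddle point shows C5-N2 at 1.61 Å at the transition state. The forecast of 1.85 Å for C5-N2 is 0.24 Å longer than the calculated value.

The hydrogen is the remaining part of the ring. We find C8-H8 at 1.50 Å and N2-H8 at 1.21 Å. The saddle point carries a single imaginary frequency of 1581i cm-1. What moves in that mode? For one side of the hydrogen, of the stretching of the four forming and breaking bonds in the imaginary mode, C8-H8 makes up 62%, and for its other side, of the stretching of the four forming and breaking bonds in the imaginary mode, N2-H8 makes up 37%.

Now we need energies, and a convention for them: energies are given in electronic energy at ωB97M-V/def2-TZVP//B3LYP-D3(BJ)/def2-SVP in the gas phase, unless something else is named, and a barrier is counted from the complex of the two partners. Where does the cost sit? Splitting the system into its two molecules, the electronic distortion energy of partner B at B3LYP-D3(BJ)/def2-SVP in the gas phase, 29.8 kcal/mol, is smaller than that of partner A, 41.0 kcal/mol. Against these stands an electronic interaction energy of -1.3 kcal/mol between the two distorted partners at the transition state at B3LYP-D3(BJ)/def2-SVP in the gas phase. Beside these we also have a 69.4 kcal/mol barrier in electronic energy above the separated molecules at B3LYP-D3(BJ)/def2-SVP in the gas phase. The two ends of the path are separated by a 7.0 kcal/mol reaction energy in electronic energy between the minima at the two ends of the path at ωB97M-V/def2-TZVP//B3LYP-D3(BJ)/def2-SVP in the gas phase. At this level, and between these minima, the reaction lies uphill of the rough balance that the forecaster assumed. The climb itself comes out as a 78.4 kcal/mol barrier in electronic energy above the complex of the two partners at ωB97M-V/def2-TZVP//B3LYP-D3(BJ)/def2-SVP in the gas phase. For the height, then, the blind forecast of 68.0 kcal/mol for the barrier in electronic energy above the complex of the two partners at ωB97M-V/def2-TZVP//B3LYP-D3(BJ)/def2-SVP in the gas phase lies 10.4 kcal/mol under the calculated value.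

What remains is how far each bond has come at the top. A word on definitions: the charges are IAO charges and the bond orders are of Wiberg's kind, in the IAO basis, at B3LYP-D3(BJ)/def2-SVP. Going round the ring, C8-H8 has covered 69% of the way to its product bond order at the transition state, and N2-H8 has covered 55% of the way to its product bond order. For the two bonds at C5, C5-N2 has covered 39% of the way to its product bond order, and C5-C8 has covered 38% of the way to its product bond order. Over the whole ring, on average the four forming and breaking bonds stand at 50% of their change in bond order. As to where the saddle point lies on the path, the blind forecast that the transition state would be central holds: the saddle point is central.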